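`O=[N+]([O-])c1cccc([N:6]=[N+:5]=[N-:2])c1.COC(=O)C[C:4]#[CH:7]`

Two bonds have to be made in this step, N6-C4 and N2-C7, and none is drawn as broken. The reaction as drawn is `O=[N+]([O-])c1cccc([N:6]=[N+:5]=[N-:2])c1.COC(=O)C[C:4]#[CH:7]>>COC(=O)C[c:4]1[n:6](-c2cccc([N+](=O)[O-])c2)[n:5][n:2][cH:7]1`. The step drawn here, read from left to right, is a 1,3-dipolar cycloaddition of an azide to an alkyne.

In the azide `O=[N+]([O-])c1cccc([N:6]=[N+:5]=[N-:2])c1` three nitrogen atoms form a chain: N6 carries the benzene ring, N5 stands in the middle with the formal positive charge, and N2 is the terminal atom with the formal negative charge. The benzene ring also carries a nitro group, meta to the azide. In the alkyne `COC(=O)C[C:4]#[CH:7]` a triple bond joins C4 and C7; C7 carries one hydrogen atom, and C4 carries a methylene group that links it to the ester group. The labels pair the ends of the two molecules: N6, which bears the benzene ring, is bonded to C4, which bears the methylene group, and the terminal N2 is bonded to the terminal C7.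

The product `COC(=O)C[c:4]1[n:6](-c2cccc([N+](=O)[O-])c2)[n:5][n:2][cH:7]1` holds a five-membered ring of three nitrogen atoms and two carbon atoms. In that ring N6 keeps the benzene ring, C4 keeps the methylene group, and C7 keeps its hydrogen atom. C4-C7 is a triple bond in the alkyne and a ring bond in the product; N5-N2 belongs to the open azide chain on the left and to the ring on the right.

Unless something else is named, an energy here is an electronic energy at B3LYP-D3(BJ)/def2-SVP in the gas phase and a barrier is counted from the complex of the two partners. The bond orders are of Wiberg's kind, in the IAO basis. Along the path the bonds change in one stage.

The atoms to look at are N6 and C4, and N2 and C7. At 1% of the stretch of the path in which the bonds change, the electronic energy at B3LYP-D3(BJ)/def2-SVP in the gas phase is 13.1 kcal/mol above the complex of the two partners, with N6-C4 at 2.55 Å (bond order 0.06), N2-C7 at 2.44 Å (0.08).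

Where does the transition state lie? 29% of the stretch of the path in which the bonds change lies before the transition state.

How far have the two forming bonds come there? Early or late is judged here by the bond orders: on average the two forming bonds have come 23% of their way at the transition state (early under 40%, late over 60%), which makes it early; the place on the way, in per cent of the stretch, is a second measure.

How high is the transition state? The climb comes out as a barrier of 20.4 kcal/mol in electronic energy above the complex of the two partners at B3LYP-D3(BJ)/def2-SVP in the gas phase. Beside it stands a barrier of 24.7 kcal/mol in electronic energy above the complex of the two partners at ωB97M-V/def2-TZVP//B3LYP-D3(BJ)/def2-SVP in the gas phase.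

Then the look returns to N6-C4 and N2-C7. At 51% of the stretch of the path in which the bonds change, the electronic energy at B3LYP-D3(BJ)/def2-SVP in the gas phase is 11.4 kcal/mol above the complex of the two partners, with N6-C4 at 2.09 Å (bond order 0.49), N2-C7 at 1.76 Å (0.74). The point at 51% of that stretch is not the path's end: its energy stands 73.3 kcal/mol above the minimum at the product end of the path. The step carries a reaction energy of -61.9 kcal/mol in electronic energy between the minima at the two ends of the path at B3LYP-D3(BJ)/def2-SVP in the gas phase.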